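`c1ccc(C[C@H:4]2[CH:1]=[CH:5][CH2:3]2)cc1`

What happens to the barrier for opening this ring when the benzyl group on C4 is swapped for a 3-methoxyphenyl group?

Both reactants are cyclobutenes with one substituent: `[CH:5]1=[CH:1][C@H:4](Cc2ccccc2)[CH2:3]1` and `COc1cccc([C@@H:4]2[CH:1]=[CH:5][CH2:3]2)c1`. Walking round the ring from the carbon that bears the group: C4, C1, C5, C3, back to C4. The double bond is C1-C5, and C3 is a methylene. With labels, the benzyl member runs `c1ccc(C[C@H:4]2[CH:1]=[CH:5][CH2:3]2)cc1>>c1ccc(C/[CH:4]=[CH:1]/[CH:5]=[CH2:3])cc1` and the 3-methoxyphenyl member runs `COc1cccc([C@@H:4]2[CH:1]=[CH:5][CH2:3]2)c1>>COc1cccc(/[CH:4]=[CH:1]/[CH:5]=[CH2:3])c1`. Reading the drawings, C4-C3 breaks, the ring opens, C1-C5 drops to a single bond, and C4-C1 and C5-C3 each rise to a double bond.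

The group sits directly on C4, a reacting atom and one end of the breaking bond. In the benzyl member a methylene stands between C4 and the phenyl ring. In the 3-methoxyphenyl member the aryl ring is bonded straight to C4, with the methoxy group meta to that link. Questions to keep open: does the barrier move, and in which direction? At the transition state, how far has C4-C3 come in each member? Where does each step end up?

Barrier now. The level is ωB97M-V/def2-TZVP//B3LYP-D3(BJ)/def2-SVP in the gas phase and the energies are given in electronic energy, unless something else is named; a barrier is counted from the reactant at its lowest located minimum. Going from the benzyl member to the 3-methoxyphenyl member lowers the barrier in electronic energy above the reactant at its lowest located minimum at ωB97M-V/def2-TZVP//B3LYP-D3(BJ)/def2-SVP in the gas phase by 4.4 kcal/mol, from 35.7 kcal/mol to 31.3 kcal/mol.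

Next, the saddle points, one member beside the other. C4-C3 is the bond to look at: the group is attached to one of its ends. By bond order is meant the Wiberg bond order in the IAO basis, at B3LYP-D3(BJ)/def2-SVP. The share of its change in bond order that C4-C3 has made at the transition state of the benzyl member, 43%, and that at the transition state of the 3-methoxyphenyl member, 45%, are about the same. As for where each saddle point stands along the path, the transition state is central in both members.

Then the far end of the step, the open-chain dienes. The reaction energy in electronic energy between the separate, relaxed molecules of the two sides at ωB97M-V/def2-TZVP//B3LYP-D3(BJ)/def2-SVP in the gas phase for the benzyl member, -9.8 kcal/mol, is higher than that for the 3-methoxyphenyl member, -11.7 kcal/mol.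

Final note to self, the pair of barriers once again: the barrier in electronic energy above the reactant at its lowest located minimum at B3LYP-D3(BJ)/def2-SVP in the gas phase for the benzyl member, 33.4 kcal/mol, is higher than that for the 3-methoxyphenyl member, 27.3 kcal/mol.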